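Start with the groups on the atoms that react, as you read them off the drawing: `O=C(C(F)(F)F)/[CH:4]=[S+:1]/[O-:2].C[C:8]#[C:9]c1ccoc1>>C[C:8]1=[C:9](c2ccoc2)[O:2][S:1][C@H:4]1C(=O)C(F)(F)F`. As drawn, from left to right, this step is a 1,3-dipolar cycloaddition of a sulfine (a thiocarbonyl oxide) to an alkyne. This sulfine has two forms, and this step starts from the one with the larger group on carbon across from the oxygen; its barrier and reaction energy count from that form alone. Partner A is `O=C(/[CH:4]=[S+:1]/[O-:2])C(F)(F)F`, which bears S1, O2 and C4, and partner B is `C[C:8]#[C:9]c1ccoc1`, which bears C8 and C9.

What sits where? C4 carries one hydrogen and a carbonyl group, and that carbonyl carbon bears a trifluoromethyl group. S1 stands between C4 and O2. On the alkyne, C8 carries a methyl group and C9 carries a furan ring. Which bonds have to change? Two bonds form, C4-C8 and O2-C9. C4-S1 drops to a single bond, and the triple bond C8-C9 becomes a double bond. The product holds a new ring of five atoms.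

Now go to the saddle point. The calculation locates a transition state with a single imaginary frequency of 383i cm-1. How long are the forming bonds there? The optimised structure has 2.17 Å for C4-C8 and 2.24 Å for O2-C9 at the transition state. The path ends with C4-C8 at 1.52 Å at the product end of the path and O2-C9 at 1.37 Å.

How far has each bond come? The charges are IAO charges and the bond orders are of Wiberg's kind, in the IAO basis, at B3LYP-D3(BJ)/def2-SVP. C4-C8 has covered 36% of the way to its product bond order at the transition state, and O2-C9 has covered 24% of the way to its product bond order. For the bonds present in the reactants, you find a bond order of 1.25 for C4-S1, a bond order of 2.32 for C8-C9 and a bond order of 1.19 for S1-O2. Where does that place this point between reactants and product? The two forming bonds have made 30% of their change in bond order on average, and this is an early transition state. The path runs in one stage.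

Which partner gives electrons? Partner B has given up 0.15 e of charge at the transition state, and partner A has taken up 0.15 e of charge at the transition state. What about the frontier orbitals? The gap from the HOMO of partner B to the LUMO of partner A at B3LYP-D3(BJ)/def2-SVP, 2.0 eV, is smaller than the gap from the HOMO of partner A to the LUMO of partner B at B3LYP-D3(BJ)/def2-SVP, 7.9 eV.

How high is the barrier? Energies are given in electronic energy at ωB97M-V/def2-TZVP//B3LYP-D3(BJ)/def2-SVP in the gas phase and a barrier is counted from the separated molecules, unless something else is named. The calculation gives a barrier of 23.1 kcal/mol in electronic energy above the separated molecules at ωB97M-V/def2-TZVP//B3LYP-D3(BJ)/def2-SVP in the gas phase. And what does it cost to bend each partner into shape? The 14.0 kcal/mol of electronic energy to distort partner A, the 13.5 kcal/mol of electronic energy to distort partner B and the electronic interaction energy of -16.0 kcal/mol between them add up to the barrier of 11.5 kcal/mol in electronic energy above the separated molecules at B3LYP-D3(BJ)/def2-SVP in the gas phase.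

Where does the step end? In the calculation it ends with a -51.3 kcal/mol reaction energy in electronic energy between the separate, relaxed molecules of the two sides at ωB97M-V/def2-TZVP//B3LYP-D3(BJ)/def2-SVP in the gas phase.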